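`[CH2:6]=[N+:9]=[N-:3].Fc1ccc([C:5]#[CH:1])cc1>>Fc1ccc([C:5]2=[CH:1][CH2:6][N:9]=[N:3]2)cc1`

`[CH2:6]=[N+:9]=[N-:3].O=[N+]([O-])c1ccc([C:5]#[CH:1])cc1>>O=[N+]([O-])c1ccc([C:5]2=[CH:1][CH2:6][N:9]=[N:3]2)cc1`

Read from left to right, both reactions drawn here are of one class: each is a 1,3-dipolar cycloaddition of a diazo compound to an alkyne.

Same in both: one molecule is diazomethane, a chain of three atoms running C6, N9, N3, with a positive formal charge on N9 and a negative one on N3. The other is a terminal alkyne, with a hydrogen on C1 and an aryl ring on C5. In each reaction two bonds form, C6-C1 and N3-C5, so the two ends of the chain are joined to the two alkyne carbons. No bond is drawn as breaking. C6-N9 drops to a single bond, and C1-C5, a triple bond in the alkyne, is a double bond in the product. The one change is the aryl group on C5: the 4-fluorophenyl member carries a 4-fluorophenyl group there, the 4-nitrophenyl member a 4-nitrophenyl group. C5 gains a bond, so the aryl group stands directly on a reacting atom. The fluorine or the nitro group itself is further off, on the ring carbon para to the one bonded to C5. Each product is a neutral five-membered ring, running C5, C1, C6, N9, N3, with C6 as its methylene carbon and a double bond between N9 and N3.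

No lower barrier is named where the two lie within 1.0 kcal/mol; each structure is the one optimised at B3LYP-D3(BJ)/def2-SVP, whatever the level of its energy; both members' barriers are counted from the separated molecules; every barrier below is an electronic energy in the gas phase.

At M06-2X/def2-TZVP one finds a barrier of 18.1 kcal/mol for the 4-fluorophenyl member and of 15.3 kcal/mol for the 4-nitrophenyl member, a gap of 2.8 kcal/mol with the 4-nitrophenyl member as the lower.

The 4-fluorophenyl member's barrier stands at 17.1 kcal/mol and the 4-nitrophenyl member's at 14.9 kcal/mol at ωB97M-V/def2-TZVP; the 4-nitrophenyl member's is the lower by 2.2 kcal/mol.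

With the change of level the 4-fluorophenyl member's barrier moves by -1.0 kcal/mol and the 4-nitrophenyl member's by -0.4 kcal/mol; with its sign, as the 4-nitrophenyl member's barrier less the 4-fluorophenyl member's, the gap reads -2.8 kcal/mol and then -2.2 kcal/mol: a move of 0.6 kcal/mol.

Over 329 counted pairs, made of 315 reactions of this class, the sizes of the moves have these medians: 1.7 kcal/mol for a barrier, 0.2 kcal/mol for a gap; for eight of ten gaps the move is 0.5 kcal/mol or less; where the gap is called at M06-2X/def2-TZVP, in 252 pairs, the order holds at ωB97M-V/def2-TZVP in 239, turns in none and is too close to call in 13; this pair is one of those counted.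

Should a further pair of this class come up, the gap at ωB97M-V/def2-TZVP is estimated as the gap at M06-2X/def2-TZVP, plus or minus 0.5 kcal/mol in eight cases of ten; a barrier by itself moves by 1.7 kcal/mol in the median, at least twice as far as a gap (0.2 kcal/mol); these numbers leave aside how near either level comes to the truth.

The gap of this pair moves by 0.6 kcal/mol, which lies beyond the 0.5 kcal/mol that covers eight cases of ten; the order of the two holds, with the 4-nitrophenyl member the lower at M06-2X/def2-TZVP as at ωB97M-V/def2-TZVP.

How often such an estimate holds was counted on some computed cases of the class; for further cases it may hold less often.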